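`Fc1ccccc1[CH2:3][OH:5].COC[N:4]=[CH2:6]`

I start with the one change: the group on C3. Here is the 2-fluorophenyl reaction: `Fc1ccccc1[CH2:3][OH:5].COC[N:4]=[CH2:6]>>Fc1ccccc1[CH:3]=[O:5].COC[NH:4][CH3:6]`. The other member replaces that ring with a difluoromethyl group, in the alcohol `OCC(F)F`, and ends in `O=CC(F)F`. The molecule `C=NCOC` is common to both.

I read the bonds off the drawing. H3 goes from C3 to C6. H5 goes from O5 to N4. So two bonds form, H3-C6 and H5-N4, and two break, H3-C3 and O5-H5. C3-O5 gains double-bond character. C6-N4 drops to a single bond. The changed group stands on C3, an atom that loses its bond to H3. O5 is the next atom along.

Three questions are open. How high is the barrier with each group? What differs at the two transition states? Where does each reaction end?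

I need energies now. What follows is electronic energy at ωB97M-V/def2-TZVP on geometries from B3LYP-D3(BJ)/def2-SVP in the gas phase, with each barrier counted from the separated molecules, wherever nothing else is named. In the calculation, going from the 2-fluorophenyl member to the difluoromethyl member raises the barrier in electronic energy above the separated molecules at ωB97M-V/def2-TZVP//B3LYP-D3(BJ)/def2-SVP in the gas phase by 3.1 kcal/mol, from 25.4 kcal/mol to 28.5 kcal/mol.

I note that and turn to the transition states. The bond orders are of Wiberg's kind, in the IAO basis and the charges are IAO charges, at B3LYP-D3(BJ)/def2-SVP. The transition state is central in both members. I begin at C3, the carbon that carries the group, with H3-C3 and its partner H3-C6. The two members are about the same in the share of its change in bond order that H3-C6 has made, the share of its change in bond order that H3-C3 has made, the charge on O5, the charge on H5, the charge on C6 and the charge on N4, all at the transition state. Within each member I set these two bonds side by side: H3-C3 and H3-C6 are about equally far along at the transition state of the 2-fluorophenyl member, and H3-C3 and H3-C6 are about equally far along at the transition state of the difluoromethyl member.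

Now the oxygen, one atom on from C3. The share of its change in bond order that O5-H5 has made at the transition state of the 2-fluorophenyl member, 56%, is smaller than that at the transition state of the difluoromethyl member, 68%. Then N4, the atom that takes up H5. The share of its change in bond order that H5-N4 has made at the transition state of the difluoromethyl member, 66%, is larger than that at the transition state of the 2-fluorophenyl member, 56%. I compare these two bonds within each member: at the transition state of the 2-fluorophenyl member, O5-H5 and H5-N4 are about equally far along, and at the transition state of the difluoromethyl member, O5-H5 and H5-N4 are about equally far along. I also check O5-H5 against H3-C3: at the transition state of the 2-fluorophenyl member, H3-C3 is less advanced than O5-H5, and at the transition state of the difluoromethyl member, O5-H5 is further along than H3-C3.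

What charge sits on the atoms at the carbon end? The charge on C3 at the transition state of the difluoromethyl member, 0.04 e, is more negative than that at the transition state of the 2-fluorophenyl member, 0.08 e, and the charge on H3 at the transition state of the difluoromethyl member, 0.07 e, is more negative than that at the transition state of the 2-fluorophenyl member, 0.10 e.

Where does each reaction end? The reaction energy in electronic energy between the separate, relaxed molecules of the two sides at ωB97M-V/def2-TZVP//B3LYP-D3(BJ)/def2-SVP in the gas phase for the 2-fluorophenyl member, -11.8 kcal/mol, is lower than that for the difluoromethyl member, -0.9 kcal/mol.

One question remains. Does the barrier go along with the share of its change that O5-H5 has made at the transition state?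

In this pair the lower barrier in electronic energy above the separated molecules at ωB97M-V/def2-TZVP//B3LYP-D3(BJ)/def2-SVP in the gas phase goes with the smaller share of its change in bond order that O5-H5 has made at the transition state.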